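In the diene `[CH2:4]=[C:9](C)[C:8](=[CH2:6])F` a fluorine atom sits on C8 and a methyl group on C9, and these two inner carbons are bonded to each other. The methylene end C6 stands next to the fluorine-bearing C8, and the methylene end C4 stands next to the methyl-bearing C9. The second molecule, `COC(=O)[CH:1]=[O:5]`, carries an ester group on C1, the carbon of the carbonyl group C1-O5. Two bonds form on every path, and the product ring holds six atoms. In all four paths C1-O5, C6-C8 and C4-C9 each drop to a single bond, and C8-C9 rises to a double bond.

The fork lies in which end of the diene goes where. Paths 3 and 4 join C6 to C1 and C4 to O5, as in `C[C:9](=[CH2:4])[C:8](F)=[CH2:6].COC(=O)[CH:1]=[O:5]>>COC(=O)[C@@H:1]1[CH2:6][C:8](F)=[C:9](C)[CH2:4][O:5]1`. Paths 1 and 2 join C4 to C1 and C6 to O5, as in `C[C:9](=[CH2:4])[C:8](F)=[CH2:6].COC(=O)[CH:1]=[O:5]>>COC(=O)[C@@H:1]1[CH2:4][C:9](C)=[C:8](F)[CH2:6][O:5]1`. Each pair divides again by shape: paths 3 and 1 are endo, paths 4 and 2 exo. Within a pair, the products with opposite configurations at C1 are mirror images, and each path gives both.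

The forecaster reasoned that the end of the diene that is the better nucleophile toward C1 should decide the direction of addition. The forecaster expected that fluorine on C8 would push electron density onto C6 and outweigh the weaker push of the methyl group on C9 onto C4. The forecaster argued that a carbon-oxygen bond at C6 would stand right beside fluorine and should be electrostatically unfavourable. The forecaster judged that paths 3 and 4 should lie below paths 1 and 2. The forecaster expected that endo would lie below exo in both pairs, since the ester group should align dipoles favourably with the forming ring. The split between the two directions of addition should exceed the split between endo and exo.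

Energies are given in electronic energy at ωB97M-V/def2-TZVP//B3LYP-D3(BJ)/def2-SVP in the gas phase, unless something else is named, and a barrier is counted from the separated molecules. For the four barriers, the blind forecast that the barriers would rise in the order path 3, path 4, path 1 and path 2 holds as far as the calculation tells them apart: in rising order of the barrier in electronic energy above the separated molecules at ωB97M-V/def2-TZVP//B3LYP-D3(BJ)/def2-SVP in the gas phase: path 3, 16.9 kcal/mol; path 4, 18.6 kcal/mol, and path 1, 19.2 kcal/mol, about the same; path 2, 20.7 kcal/mol.

Path 3 is favoured over path 4, of the paths computed, and the barrier in electronic energy above the separated molecules at ωB97M-V/def2-TZVP//B3LYP-D3(BJ)/def2-SVP in the gas phase of path 4 lies 1.7 kcal/mol above that of path 3. For the two paths that join C4 to C1, the barrier in electronic energy above the separated molecules at ωB97M-V/def2-TZVP//B3LYP-D3(BJ)/def2-SVP in the gas phase of path 1 lies 2.3 kcal/mol above that of path 3, and the barrier in electronic energy above the separated molecules at ωB97M-V/def2-TZVP//B3LYP-D3(BJ)/def2-SVP in the gas phase of path 2 lies 3.8 kcal/mol above that of path 3.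

The transition states themselves come next, taken in the order path 4, path 3, path 1, path 2. Throughout, by bond order is meant the Wiberg bond order in the IAO basis, by charge the IAO charge, at B3LYP-D3(BJ)/def2-SVP. The transition state is central in all four paths. Path 4 has a synchronicity of 0.92 at the transition state of path 4, and on average the two forming bonds stand at 40% of their change in bond order at the transition state of path 4. Path 3 has a synchronicity of 0.88 at the transition state of path 3, and on average the two forming bonds stand at 42% of their change in bond order at the transition state of path 3. Path 1 has a synchronicity of 0.88 at the transition state of path 1, and on average the two forming bonds stand at 42% of their change in bond order at the transition state of path 1. Path 2 has a synchronicity of 0.94 at the transition state of path 2, and on average the two forming bonds stand at 42% of their change in bond order at the transition state of path 2.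

The charges can be read at the diene end that meets C1 and at the carbonyl oxygen. Path 4 carries -0.33 e on C6 at the transition state of path 4 and -0.42 e on O5. Path 3 carries -0.32 e on C6 at the transition state of path 3 and -0.43 e on O5. Where C4 meets C1, path 1 carries -0.27 e on C4 at the transition state of path 1 and -0.43 e on O5. Path 2 carries -0.29 e on C4 at the transition state of path 2 and -0.41 e on O5.

Turning to the products of the four paths, in rising order of the reaction energy in electronic energy between the separate, relaxed molecules of the two sides at ωB97M-V/def2-TZVP//B3LYP-D3(BJ)/def2-SVP in the gas phase: path 3, -32.6 kcal/mol, and path 4, -32.6 kcal/mol, and path 1, -31.9 kcal/mol, and path 2, -31.9 kcal/mol, about the same.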